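`O=C(C(F)(F)F)[C:1]#[N+:9][S-:8].c1coc([CH:7]=[O:5])n1`

A trifluoroacetyl group sits on C1 and an oxazole ring sits on C7 in the reaction `O=C(C(F)(F)F)[C:1]#[N+:9][S-:8].c1coc([CH:7]=[O:5])n1>>O=C(C(F)(F)F)[C:1]1=[N:9][S:8][O:5][C@@H:7]1c1ncco1`.

The step drawn here, read from left to right, is a 1,3-dipolar cycloaddition of a nitrile sulfide to a carbonyl group.

This way round is one of two ways in which these two partners could add; calculation alone does not settle which way such partners take in an experiment.

What is each molecule on the left? The nitrile sulfide `O=C([C:1]#[N+:9][S-:8])C(F)(F)F` is a chain of three reacting atoms: C1 is triply bonded to N9, and N9 is singly bonded to S8. N9 carries a formal positive charge and S8 a formal negative charge. Its fourth-valence partner at C1 is the carbonyl carbon of the trifluoroacetyl group. The other molecule, `[O:5]=[CH:7]c1ncco1`, is an aldehyde: C7 carries one hydrogen and a double bond to O5, and its third neighbour is the oxazole carbon that stands between the ring oxygen and the ring nitrogen.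

What stands on the right? The product `O=C([C:1]1=[N:9][S:8][O:5][C@@H:7]1c1ncco1)C(F)(F)F` is one neutral molecule, with a new five-membered ring attached to the oxazole. That new ring runs through C1, N9, S8, O5 and C7.

Which bonds are new, and which are gone? C1-C7 forms and S8-O5 forms, each drawn as a single bond. No atom loses a neighbour. C1-N9 is drawn triple on the left and double on the right, and C7-O5 drops to a single bond.

What do the reacting atoms carry on the right? C7 has four different neighbours: hydrogen, O5, C1 and the oxazole carbon. It is drawn as a stereocentre with one configuration. S8, a chain end on the left, has two neighbours on the right, N9 and O5.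

The energies are electronic, in the gas phase; one set of geometries, optimised at B3LYP-D3(BJ)/def2-SVP, serves both levels; reaction energies are differences between the separate, relaxed molecules of the two sides.

From B3LYP-D3(BJ)/def2-SVP to B3LYP-D3(BJ)/def2-TZVP this step's reaction energy goes from -20.3 kcal/mol to -21.8 kcal/mol; the shift is -1.5 kcal/mol.

In this class, with 63 steps counted, the shift has its median at +2.9 kcal/mol; +2.2 kcal/mol to +3.5 kcal/mol holds eight of ten; this step, not one of those counted, lies under that span.

For a further step of this class, add 2.9 kcal/mol to its reaction energy at B3LYP-D3(BJ)/def2-SVP to estimate the one at B3LYP-D3(BJ)/def2-TZVP; 0.7 kcal/mol is the margin, as far as that span reaches from the median; it is the shift's spread that the margin measures: how near either level comes to the true value is another matter.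

On this step: -20.3 kcal/mol plus 2.9 kcal/mol gives -17.4 kcal/mol; at B3LYP-D3(BJ)/def2-TZVP the calculation gives -21.8 kcal/mol; the two values lie 4.4 kcal/mol apart, outside the margin. For steps of this kind the more reliable ωB97M-V/def2-TZVP puts the reaction energy about 11 kcal/mol lower than B3LYP-D3(BJ)/def2-TZVP does, which would make it about -33 kcal/mol for this step.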